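As drawn in `N#CC[C:6]#[N+:4][S-:2].CC[CH:1]=[C:8](C)C>>CC[C@H:1]1[S:2][N:4]=[C:6](CC#N)[C:8]1(C)C`, C6 of the left-hand partner carries a methylene group, and that methylene carries a cyano group. C6 is triply bonded to N4, which bears a formal positive charge, and N4 is joined to S2, which bears a formal negative charge. In the right-hand partner, C1 and C8 share the double bond: C1 carries an ethyl group and one hydrogen, while C8 carries two methyl groups and no hydrogen. As drawn, from left to right, this step is a 1,3-dipolar cycloaddition of a nitrile sulfide to an alkene.

Two new bonds appear in the drawn product: C6-C8 forms and S2-C1 forms. C8-C1 drops to a single bond, and C6-N4, triple on the left, is drawn double on the right. The five atoms C1, S2, N4, C6 and C8 make up the ring of the product, with the two methyl groups on C8, the ethyl group on C1 and the cyano-bearing methylene on C6.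

The saddle point and the minima on both sides were optimised at B3LYP-D3(BJ)/def2-SVP in the gas phase; each further level in this discussion is a single point on those geometries. What is open can be put plainly. How high is the barrier to this product at the geometry's own level? What does the reaction energy come to there? And how far do both numbers differ from level to level?

Energies are given in electronic energy at B3LYP-D3(BJ)/def2-SVP in the gas phase, unless something else is named, and a barrier is counted from the separated molecules. For the step as written, the calculation arrives at a barrier of 3.8 kcal/mol in electronic energy above the separated molecules at B3LYP-D3(BJ)/def2-SVP in the gas phase. Across the whole step, the same optimised structures yield a reaction energy in electronic energy between the separate, relaxed molecules of the two sides at B3LYP-D3(BJ)/def2-SVP in the gas phase that comes to -50.3 kcal/mol.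

The single points can be taken one functional after another, and within a functional one basis set after another. The first of them returns a barrier of 15.2 kcal/mol in electronic energy above the separated molecules at B3LYP/def2-SVP//B3LYP-D3(BJ)/def2-SVP in the gas phase. It also returns a reaction energy in electronic energy between the separate, relaxed molecules of the two sides at B3LYP/def2-SVP//B3LYP-D3(BJ)/def2-SVP in the gas phase that comes to -37.7 kcal/mol. In electronic energy in the gas phase, the change from B3LYP-D3(BJ)/def2-SVP to B3LYP/def2-SVP//B3LYP-D3(BJ)/def2-SVP raises the barrier, counted from the separated molecules, by 11.4 kcal/mol.

The next single point changes the basis set alone and delivers a barrier of 15.5 kcal/mol in electronic energy above the separated molecules at B3LYP/6-31G(d)//B3LYP-D3(BJ)/def2-SVP in the gas phase. For the two ends of the step, the companion number is a reaction energy in electronic energy between the separate, relaxed molecules of the two sides at B3LYP/6-31G(d)//B3LYP-D3(BJ)/def2-SVP in the gas phase that comes to -38.5 kcal/mol. In electronic energy in the gas phase, the change from B3LYP-D3(BJ)/def2-SVP to B3LYP/6-31G(d)//B3LYP-D3(BJ)/def2-SVP raises the barrier, counted from the separated molecules, by 11.7 kcal/mol.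

A further functional enters next, on the basis set of the first single point, and gives a barrier of 3.9 kcal/mol in electronic energy above the separated molecules at PBE0-D3(BJ)/def2-SVP//B3LYP-D3(BJ)/def2-SVP in the gas phase. Applied to the minima, it gives a reaction energy in electronic energy between the separate, relaxed molecules of the two sides at PBE0-D3(BJ)/def2-SVP//B3LYP-D3(BJ)/def2-SVP in the gas phase that comes to -59.3 kcal/mol. In electronic energy in the gas phase, the change from B3LYP-D3(BJ)/def2-SVP to PBE0-D3(BJ)/def2-SVP//B3LYP-D3(BJ)/def2-SVP moves the barrier, counted from the separated molecules, by 0.1 kcal/mol, which counts as about the same.

Each of the two remaining single points brings a functional and a basis set of its own. The first of them assigns the step a barrier of 10.2 kcal/mol in electronic energy above the separated molecules at M06-2X/def2-TZVP//B3LYP-D3(BJ)/def2-SVP in the gas phase. For the two ends it supplies a reaction energy in electronic energy between the separate, relaxed molecules of the two sides at M06-2X/def2-TZVP//B3LYP-D3(BJ)/def2-SVP in the gas phase that comes to -53.1 kcal/mol. In electronic energy in the gas phase, the change from B3LYP-D3(BJ)/def2-SVP to M06-2X/def2-TZVP//B3LYP-D3(BJ)/def2-SVP raises the barrier, counted from the separated molecules, by 6.4 kcal/mol.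

The other assigns the same saddle point a barrier of 9.0 kcal/mol in electronic energy above the separated molecules at ωB97X-D/6-311+G(d,p)//B3LYP-D3(BJ)/def2-SVP in the gas phase. For the two ends it supplies a reaction energy in electronic energy between the separate, relaxed molecules of the two sides at ωB97X-D/6-311+G(d,p)//B3LYP-D3(BJ)/def2-SVP in the gas phase that comes to -55.9 kcal/mol. In electronic energy in the gas phase, the change from B3LYP-D3(BJ)/def2-SVP to ωB97X-D/6-311+G(d,p)//B3LYP-D3(BJ)/def2-SVP raises the barrier, counted from the separated molecules, by 5.2 kcal/mol.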